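The bonds to be made and broken in `[H]/N=[C:8]1\C[CH2:5][C:1]1=O>>[H]/N=[CH:8]\C[CH:5]=[C:1]=O` carry three pairs of labels: C8-H5, C5-H5 and C1-C8. In this step, as in every member of its class, a carbon-hydrogen bond forms, a carbon-carbon bond breaks, a carbon-hydrogen bond breaks and a carbon-carbon single bond becomes a double bond; the members are steps that start from one molecule, all from two public data sets and recomputed here. The class takes in which changing bonds share an atom and leaves out all else in a structure; in size the members go up to 10 non-hydrogen atoms.

The reactant, `[H]/N=[C:8]1\C[CH2:5][C:1]1=O`, has a ring of four carbon atoms: C1, C5, C8 and one methylene carbon that carries no label. C1 and C8 are neighbours in this ring. C1 carries the carbonyl oxygen, and C8 carries the imine nitrogen, which bears one hydrogen. C5 is a second methylene carbon, placed between C1 and the unlabelled one, and H5 is one of its two hydrogens. C8-H5 forms, C5-H5 breaks, and the ring opens at C1-C8. At the saddle point the reacting atoms C1, C5, C8 and H5 form a ring of four atoms. The product, `[H]/N=[CH:8]\C[CH:5]=[C:1]=O`, is an open chain. C8 now bears the former H5, its imine nitrogen and the unlabelled methylene carbon. C5-C1 rises to a double bond, C5 bears one hydrogen, and C1 is double-bonded to C5 and to its oxygen, the arrangement of a ketene.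

The two barriers are taken from the minimum at the reactant end of the path; one level serves throughout, B3LYP-D3(BJ)/def2-SVP in the gas phase, for geometries and harmonic frequencies too; in this class one molecule passes through the saddle point. At absolute zero the vibrations still hold energy, the zero-point energy; its change up to the saddle point corrects the electronic barrier. -4.1 kcal/mol: that is the correction of this step, whose barrier is 76.8 kcal/mol in electronic energy and 72.7 kcal/mol with zero-point energy. 270 of this class's steps give a median correction of -3.7 kcal/mol; their middle four fifths span -5.7 kcal/mol to -2.9 kcal/mol; the step told here lies inside that range. To estimate a further step of this class, take 3.7 kcal/mol off its electronic barrier and expect to be within 2.0 kcal/mol, as for at least four in five counted steps. Applied here the rule yields 73.1 kcal/mol, the calculation 72.7 kcal/mol; that leaves 0.4 kcal/mol, which is inside the margin.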